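In `CC[C:8]1=[CH:2][CH:6]=[CH:3]C1.CCC[CH:7]=[O:9]>>CCC[C@@H:7]1[C@@H:3]2C[C@@:8](CC)([CH:2]=[CH:6]2)[O:9]1`, an ethyl group sits on C8 of the five-membered ring, while C3, the other end of the diene, carries only a hydrogen besides its ring bonds. A ring methylene links C3 and C8. The carbonyl carbon C7 of the aldehyde bears a propyl chain and a hydrogen, and O9 is bonded to C7 alone. The drawing closes two new bonds, C3-C7 and C8-O9. C7-O9 drops to a single bond, as do C2-C8 and C3-C6, while C6-C2 gains double-bond character. The step drawn here, read from left to right, is a hetero-Diels-Alder reaction of a diene with a heterodienophile.

The forecaster thought the strong, polar carbonyl pi bond would make the aldehyde a sluggish partner. The forecaster judged the alkyl group on the diene to give only modest activation. A barrier somewhat above that of an ordinary all-carbon cycloaddition of such a diene was expected. For the reaction energy, the forecaster reasoned that trading a carbon-oxygen pi bond and a carbon-carbon pi bond for two sigma bonds would be favourable. It expected less gain than in an all-carbon cycloaddition. It also expected the bicyclic product with its two alkyl chains to cost some energy. The forecaster guessed a moderately downhill step overall.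

From here on, unless the sentence names something else, read every energy as electronic energy at ωB97M-V/def2-TZVP on geometries from B3LYP-D3(BJ)/def2-SVP in the gas phase and every barrier as measured from the separated molecules. The saddle point of the calculation is exo, and its reacting atoms form a ring of six atoms. The calculation arrives at a 19.7 kcal/mol barrier at ωB97M-V/def2-TZVP//B3LYP-D3(BJ)/def2-SVP in the gas phase, in electronic energy, above the separated molecules. The blind forecast of 27.0 kcal/mol for the barrier in electronic energy above the separated molecules at ωB97M-V/def2-TZVP//B3LYP-D3(BJ)/def2-SVP in the gas phase came out 7.3 kcal/mol too high.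

The kind of energy comes next, starting from that bare electronic energy. Zero-point energy brings a 21.9 kcal/mol barrier at ωB97M-V/def2-TZVP//B3LYP-D3(BJ)/def2-SVP in the gas phase, in electronic energy with zero-point energy, above the separated molecules. Enthalpy gives a 21.1 kcal/mol barrier at ωB97M-V/def2-TZVP//B3LYP-D3(BJ)/def2-SVP in the gas phase, in enthalpy, above the separated molecules. The free energy of activation is the difference in free energy between the saddle point and the separated molecules, the quantity that enters a rate constant. The harmonic treatment at the gas-phase pressure standard yields a 34.9 kcal/mol barrier at ωB97M-V/def2-TZVP//B3LYP-D3(BJ)/def2-SVP in the gas phase, in free energy (harmonic, 1 atm), above the separated molecules. The treatment of low modes after Grimme yields a 35.6 kcal/mol barrier at ωB97M-V/def2-TZVP//B3LYP-D3(BJ)/def2-SVP in the gas phase, in free energy (low modes after Grimme, 1 atm), above the separated molecules. The molar standard state brings a 33.0 kcal/mol barrier at ωB97M-V/def2-TZVP//B3LYP-D3(BJ)/def2-SVP in the gas phase, in free energy (harmonic, 1 M), above the separated molecules and a 33.7 kcal/mol barrier at ωB97M-V/def2-TZVP//B3LYP-D3(BJ)/def2-SVP in the gas phase, in free energy (low modes after Grimme, 1 M), above the separated molecules.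

The level of theory is the next thing to vary, on unchanged structures. Keeping the structures of the saddle point and of the minima on both sides as B3LYP-D3(BJ)/def2-SVP gave them, the barrier in electronic energy above the separated molecules in the gas phase is 16.6 kcal/mol at B3LYP-D3(BJ)/def2-SVP, 22.6 kcal/mol at B3LYP/6-31G(d), 16.2 kcal/mol at PBE0-D3(BJ)/def2-TZVP, 19.4 kcal/mol at ωB97X-D/def2-SVP and 19.7 kcal/mol at ωB97M-V/def2-TZVP. Three shifts start from the level of the geometry itself. Going from B3LYP-D3(BJ)/def2-SVP to B3LYP/6-31G(d)//B3LYP-D3(BJ)/def2-SVP, in electronic energy in the gas phase, raises the barrier, counted from the separated molecules, by 6.0 kcal/mol. Going from B3LYP-D3(BJ)/def2-SVP to ωB97X-D/def2-SVP//B3LYP-D3(BJ)/def2-SVP, in electronic energy in the gas phase, raises the barrier, counted from the separated molecules, by 2.8 kcal/mol. Going from B3LYP-D3(BJ)/def2-SVP to PBE0-D3(BJ)/def2-TZVP//B3LYP-D3(BJ)/def2-SVP, in electronic energy in the gas phase, moves the barrier, counted from the separated molecules, by 0.4 kcal/mol: the two values count as about the same.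

Where the step leads is the last question. The step has a reaction energy of -13.2 kcal/mol at ωB97M-V/def2-TZVP//B3LYP-D3(BJ)/def2-SVP in the gas phase, in electronic energy, between the separate, relaxed molecules of the two sides. The blind forecast of -13.0 kcal/mol for the reaction energy in electronic energy between the separate, relaxed molecules of the two sides at ωB97M-V/def2-TZVP//B3LYP-D3(BJ)/def2-SVP in the gas phase came out 0.2 kcal/mol too high, which counts as a hit. The path has a reaction energy of -8.1 kcal/mol at ωB97M-V/def2-TZVP//B3LYP-D3(BJ)/def2-SVP in the gas phase, in electronic energy, between the minima at the two ends of the path. The same path has a reaction energy of -3.3 kcal/mol at B3LYP-D3(BJ)/def2-SVP in the gas phase, in electronic energy, between the minima at the two ends of the path.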